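In `[CH:5]#[N+:6][NH-:8].CCC(=O)/[CH:1]=[CH:9]\C>>CCC(=O)[C@@H:1]1[NH:8][N:6]=[CH:5][C@@H:9]1C`, each reacting carbon of the alkene carries one group: C1 bears the propanoyl group, joined through its carbonyl carbon, and C9 bears a methyl group. Each of these two carbons also keeps one hydrogen. The other partner, `[CH:5]#[N+:6][NH-:8]`, is a chain of three atoms with no carbon substituent at all. C5 at one end carries one hydrogen, N8 at the other end carries one hydrogen, and the formal charges are drawn as plus on N6 and minus on N8.

As drawn, from left to right, this step is a 1,3-dipolar cycloaddition of a nitrile imine to an alkene.

Two bonds must form, C5-C9 and N8-C1. The C9-C1 bond drops to a single bond. The C5-N6 bond is drawn triple on the left and double on the right. The product `CCC(=O)[C@@H:1]1[NH:8][N:6]=[CH:5][C@@H:9]1C` holds a ring of five atoms: C1, N8, N6, C5 and C9.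

The saddle point and the minima on both sides were optimised at B3LYP-D3(BJ)/def2-SVP, and every other level discussed here is a single point on those geometries. At the saddle point the reacting atoms form a ring of five atoms, and the structure is s-cis: the oxygen of the non-reacting carbonyl group on C1 lies on the same side of its bond to C1 as the double bond C9-C1.

Two questions are open. How high is the barrier to this saddle point, and what does the step release? And how far do those two numbers differ from one level to another?

The setting, unless another is named: electronic energy, B3LYP-D3(BJ)/def2-SVP, the gas phase, with a barrier measured from the separated molecules. The calculation arrives at a 2.0 kcal/mol barrier above the separated molecules, in electronic energy at B3LYP-D3(BJ)/def2-SVP in the gas phase. For the whole step, it finds a reaction energy that comes to -58.7 kcal/mol between the separate, relaxed molecules of the two sides, in electronic energy at B3LYP-D3(BJ)/def2-SVP in the gas phase.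

What do single points on these same structures give? The first of them yields a 6.2 kcal/mol barrier above the separated molecules, in electronic energy at M06-2X/def2-TZVP//B3LYP-D3(BJ)/def2-SVP in the gas phase. The step as a whole comes out with a reaction energy that comes to -62.7 kcal/mol between the separate, relaxed molecules of the two sides, in electronic energy at M06-2X/def2-TZVP//B3LYP-D3(BJ)/def2-SVP in the gas phase. In electronic energy in the gas phase, the change from B3LYP-D3(BJ)/def2-SVP to M06-2X/def2-TZVP//B3LYP-D3(BJ)/def2-SVP raises the barrier, counted from the separated molecules, by 4.2 kcal/mol.

And with ωB97M-V/def2-TZVP? The next single point supplies a 5.5 kcal/mol barrier above the separated molecules, in electronic energy at ωB97M-V/def2-TZVP//B3LYP-D3(BJ)/def2-SVP in the gas phase. For the step as a whole, it has a reaction energy that comes to -65.8 kcal/mol between the separate, relaxed molecules of the two sides, in electronic energy at ωB97M-V/def2-TZVP//B3LYP-D3(BJ)/def2-SVP in the gas phase. In electronic energy in the gas phase, the change from B3LYP-D3(BJ)/def2-SVP to ωB97M-V/def2-TZVP//B3LYP-D3(BJ)/def2-SVP raises the barrier, counted from the separated molecules, by 3.5 kcal/mol.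

One single point remains. For the whole step, this single point brings a reaction energy that comes to -67.8 kcal/mol between the separate, relaxed molecules of the two sides, in electronic energy at PBE0-D3(BJ)/def2-SVP//B3LYP-D3(BJ)/def2-SVP in the gas phase. In electronic energy in the gas phase, the change from B3LYP-D3(BJ)/def2-SVP to PBE0-D3(BJ)/def2-SVP//B3LYP-D3(BJ)/def2-SVP moves the barrier, counted from the separated molecules, by 0.4 kcal/mol: the two values count as about the same. The two counts of the barrier stand as a 1.6 kcal/mol barrier above the separated molecules, in electronic energy at PBE0-D3(BJ)/def2-SVP//B3LYP-D3(BJ)/def2-SVP in the gas phase and an 8.0 kcal/mol barrier above the complex of the two partners, in electronic energy at PBE0-D3(BJ)/def2-SVP//B3LYP-D3(BJ)/def2-SVP in the gas phase. Keep basis-set superposition in mind: with a double-zeta basis, partners that sit close use each other's basis functions, so the complex and the saddle point both come out a few kcal/mol too low relative to the separated molecules.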